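In `[H]/N=[CH:5]/[O:4]C.C=[C:7]=[N:1]C>>[H]/N=[CH:5]/[N:1](C)[C:7](=C)[O:4]C`, N1-C5 forms, C7-O4 forms and C5-O4 breaks. The steps classed with this one are steps that start from two molecules, taken from a public data set and computed anew; they share one pattern of bonds with it: a carbon-nitrogen bond forms, a carbon-oxygen bond forms, a carbon-oxygen bond breaks and a carbon-nitrogen double bond becomes a single bond. For the class it counts which bonds change and which of them share an atom, nothing else in the molecules; no member has more than 10 non-hydrogen atoms. The molecule on the left is methyl formimidate: C5 carries one hydrogen, a double bond to a nitrogen with a hydrogen of its own, and a single bond to O4, and O4 carries a methyl group. The other molecule is a ketenimine. Its C7 stands between two double bonds, one to a methylene end and one to N1, and it carries no hydrogen; N1 carries a methyl group. Neither molecule has a formal charge. The methoxy group leaves C5 for C7, and N1-C7 drops to a single bond. At the saddle point the reacting atoms N1, C5, O4 and C7 form a ring of four atoms. New in the product is N1 with three single bonds, to its methyl group, to C5 and to C7; C5 now bears N1 where it bore O4, and C7 bears the methoxy group next to its methylene end. The geometries come from B3LYP-D3(BJ)/def2-SVP; the barriers, electronic energies in the gas phase, count from the separated molecules. -5.7 kcal/mol: by so much this step's barrier moves from B3LYP/def2-SVP, 56.3 kcal/mol, to B3LYP-D3(BJ)/def2-SVP, 50.6 kcal/mol. Of its class 70 steps are computed alike: for them that move has a median of -5.7 kcal/mol, and eight of ten lie between -7.2 kcal/mol and -4.4 kcal/mol: this step lies inside that span. For a next step computed alike expect the barrier at B3LYP-D3(BJ)/def2-SVP within 1.5 kcal/mol of its barrier at B3LYP/def2-SVP plus the class's median: the sum lay that near in eight of ten or more of the steps counted. On this step itself the barrier at B3LYP/def2-SVP lies 5.7 kcal/mol from the one at B3LYP-D3(BJ)/def2-SVP; the median added brings it to 50.6 kcal/mol, 0.0 kcal/mol away: within the allowance. The 70 steps counted include this step.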